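Question: for the rearrangement `C=[C-:3]/[N+:8]([C:7](=C)O)=[CH:4]\C>>C=[C:3]([C:7](=C)O)/[N:8]=[CH:4]\C`, describe how the changing bonds develop along the computed path, where the transition state lies and how high the barrier is.

Answer. Start with the groups on the reacting atoms as drawn. In the reactant `C=[C-:3]/[N+:8]([C:7](=C)O)=[CH:4]\C`, N8 carries a formal positive charge and has three carbon neighbours: C3, C4 and C7. C3 is a vinylic carbon with a formal negative charge; besides N8 it is joined only to a terminal methylene group, by a double bond. C7 bears a hydroxyl group and its own terminal methylene group. C4 is double-bonded to N8 and carries one hydrogen and a methyl group. In the product `C=[C:3]([C:7](=C)O)/[N:8]=[CH:4]\C`, C7 with its hydroxyl and methylene groups sits on C3, and both formal charges are gone. N8 keeps C3 and C4 as neighbours. So the group on C7 moves from nitrogen to the adjacent carbon: C7-C3 forms and C7-N8 breaks.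

Three things are open. Do the two bond changes at C7 happen in a definite sequence? Where on the path does the transition state lie? How high is the barrier?

Two conventions are needed for the walk along the path: bond orders are Wiberg bond orders in the IAO basis and charges are IAO charges, and what follows is electronic energy at B3LYP-D3(BJ)/def2-SVP in the gas phase wherever nothing else is named, with each barrier counted from the minimum at the reactant end of the path.

Look at C7 near the reactant end, and ask how it stands relative to its old partner N8 and its new partner C3. In the calculation, at 1% of the stretch of the path in which the bonds change the electronic energy at B3LYP-D3(BJ)/def2-SVP in the gas phase is 12.2 kcal/mol above the minimum at the reactant end of the path, with C7-C3 at 2.20 Å (bond order 0.05), C7-N8 at 1.45 Å (0.92).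

The next place to look is the top of the energy profile. Here the transition state comes at 39% of the stretch of the path in which the bonds change. The same three atoms are of interest at this place, and at 39% of the stretch of the path in which the bonds change the electronic energy at B3LYP-D3(BJ)/def2-SVP in the gas phase is 29.8 kcal/mol above the minimum at the reactant end of the path, with C7-C3 at 1.72 Å (bond order 0.56), C7-N8 at 1.49 Å (0.80).

That height is the barrier of the step, which the path's own level gives as a barrier of 29.8 kcal/mol in electronic energy above the minimum at the reactant end of the path at B3LYP-D3(BJ)/def2-SVP in the gas phase. A single-point energy on the same geometries yields a barrier of 33.0 kcal/mol in electronic energy above the minimum at the reactant end of the path at ωB97M-V/def2-TZVP//B3LYP-D3(BJ)/def2-SVP in the gas phase.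

On the question of sequence, along the path C7-C3 changes before C7-N8.

What remains is the product end, where the thing to check is the distance between C7 and N8 and the energy relative to the start. Computed for that end, at 98% of the stretch of the path in which the bonds change the electronic energy at B3LYP-D3(BJ)/def2-SVP in the gas phase is 14.9 kcal/mol below the minimum at the reactant end of the path, with C7-C3 at 1.53 Å (bond order 0.94), C7-N8 at 2.09 Å (0.05).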